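How high is the barrier to turning this amide? We go to the drawing: `[C@@H]1(C)[CH2:6][N:3]([C:2](=[O:4])[CH2:1]N)[CH2:5]CCN1S(=O)(=O)c1c2c(ccc1)cncc2C`. The carbonyl carbon C2 carries O4 and the aminomethyl carbon C1, and it is bonded to N3, a nitrogen in a seven-membered ring. The ring methylene carbons C5 and C6 flank N3, and C6 is bonded to the methyl-bearing ring carbon. That carbon sits on the other ring nitrogen, which carries the sulfonyl group leading to a methyl-substituted isoquinoline. The step is a turn around the carbon-nitrogen bond of a tertiary amide. We follow the carbonyl group as it swings around C2-N3 against the ring. The neural network potential OrbMol v2 gave both geometries and energies.

The forecaster saw only the drawing and the motion, and reasoned that the price of the turn was mainly the lost overlap between the nitrogen lone pair and the carbonyl, with no polar medium in the gas phase to help the charge-separated ground state. C5 and C6 were both methylene groups, so the two sides looked almost equal, and the start and end forms seemed set to differ only a little, with C6 nearer the methyl-bearing ring carbon and the bulky sulfonyl group. The floppy ring looked ready to let N3 pyramidalise at the saddle point, which promised to trim the barrier a little. The aminomethyl group counted for more: its electronegative nitrogen could tighten the ground-state resonance slightly, yet its hydrogens could reach the exposed lone pair on N3 at the transition state or stay near O4. Relief of the crowding between C1 and the ring methylene on twisting pointed the same way, and together these effects put the barrier a little under that of a simple dialkyl amide. The forecaster also took the lost conjugation to stretch the axis at the transition state toward a nearly single bond to a pyramidal nitrogen.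

Now we turn to the calculation. Counting starts at the first minimum, with gas-phase electronic energy, if nothing else is said. We climb from the start and land on a barrier of 18.9 kcal/mol in electronic energy. The barrier belongs to a single starting conformer. We add the thermal terms and reach 18.2 kcal/mol as the free energy of activation at 298 K (low modes treated after Grimme). For the barrier in electronic energy the forecast stood at 15.5 kcal/mol, 3.4 kcal/mol too low. The end minus the start comes to -0.3 kcal/mol in electronic energy, and the two count as level. In free energy at 298 K the end lies at -0.4 kcal/mol against the start. The side of O4 is held by C5 at the start and by C6 at the end. The dihedral angle O4-C2-N3-C5 passes from about 5° at the start to 75° at the saddle and to about 175° at the end. At the saddle point the torsion angle O4-C2-N3-C6 comes to -75°; it is about -175° at the start and about -5° at the end. At the saddle point C5 and C6 straddle the carbonyl plane and lean toward O4. C2-N3 passes from 1.36 Å at the start to 1.43 Å in the transition state and to 1.36 Å at the end. For the axis at the transition state the forecast came to 1.45 Å, 0.02 Å too long. At the saddle point the angle sum at N3 comes to about 355°; it is 360° at the start and 360° at the end. Just one of the two paths over the top was followed. C2-O4 goes from 1.22 Å through 1.21 Å at the transition state to 1.22 Å. At the start C2-C1 is 1.53 Å, at the transition state 1.51 Å, at the end 1.53 Å. The potential imitates ωB97M-V with def2-TZVPD.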